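The bonds to make and break can be read off `C[Si](C)(C)C[C:2](/[CH:7]=[C:4](/C)[O:8][SiH3:9])=[O:5]>>C[Si](C)(C)C/[C:2](=[CH:7]/[C:4](C)=[O:8])[O:5][SiH3:9]`: O5-Si9 forms and O8-Si9 breaks. The step drawn here, read from left to right, is a 1,5-shift of a silyl group between the two oxygens of a silyl enol ether of a 1,3-dicarbonyl compound.

The reactant `C/[C:4](=[CH:7]/[C:2](=[O:5])C[Si](C)(C)C)[O:8][SiH3:9]` is an open chain with no ring in it. C4 carries a methyl group, O8 and a double bond to C7, and O8 carries Si9, a silicon with three hydrogens on it. This end of the molecule is the silyl enol ether. C7 bears one hydrogen and links C4 to C2. C2 is a carbonyl carbon: it has a double bond to O5 and a single bond to a methylene group. That methylene carbon carries a trimethylsilyl group. The molecule therefore holds two silicon atoms, and Si9 is the one with the three hydrogens. The trimethylsilyl group, its methylene link and the methyl group on C4 stand on no bond that changes. On the drawn C4-C7 double bond, O8 stands on the same side as C2, and the methyl group stands on the opposite side. The five atoms O5, C2, C7, C4 and O8 make up the path between the two oxygens. Si9 sits at one end of that path, on O8, and the carbonyl oxygen O5, with no silicon on it, sits at the other end.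

Along this path, C4-O8 rises to a double bond and C2-C7 rises to a double bond, while C7-C4 drops to a single bond and O5-C2 drops to a single bond. In the product `C[C:4](=[O:8])/[CH:7]=[C:2](/C[Si](C)(C)C)[O:5][SiH3:9]`, O5 bears Si9, C4 is a carbonyl carbon with the methyl group on it, and on the new C2-C7 double bond O5 stands on the same side as C4.

The geometries come from B3LYP-D3(BJ)/def2-SVP; the barriers, electronic energies in the gas phase, count from the reactant at its lowest located minimum. At B3LYP/def2-SVP this step's barrier is 4.4 kcal/mol, at B3LYP-D3(BJ)/def2-SVP 4.3 kcal/mol: a move by -0.1 kcal/mol. Eight of ten of the 100 steps of its class computed alike show a move between -0.9 kcal/mol and +0.4 kcal/mol, with a median of -0.3 kcal/mol: this step lies inside that span. A small median move, -0.3 kcal/mol: what counts on a next step of this class computed alike is the allowance, 0.7 kcal/mol around the barrier at B3LYP/def2-SVP with the median added: it held in eight of ten or more of these steps. For this step too the sum came within the allowance: 4.1 kcal/mol, 0.2 kcal/mol from its barrier at B3LYP-D3(BJ)/def2-SVP; without the median added the miss is 0.1 kcal/mol; this step is itself among the 100 steps counted.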